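`CO[C:1]1=[CH:7][C@@H:6]2[CH:11]=[CH:10][C@@:5]1(C)[C:8](=O)[O:4]2>>CO[c:1]1[c:5](C)[cH:10][cH:11][cH:6][cH:7]1.O=[C:8]=[O:4]`

`C[C@:5]12[CH:10]=[CH:11][C@H:6]([O:4][C:8]1=O)[CH:7]=[C:1]2CO>>C[c:5]1[cH:10][cH:11][cH:6][cH:7][c:1]1CO.O=[C:8]=[O:4]`

As drawn, from left to right, either reaction is a retro-Diels-Alder loss of carbon dioxide from the bicyclic adduct of a 2-pyrone and an alkyne.

One group is swapped on C1: the methoxy member carries a methoxy group there, bonded through its oxygen, and the hydroxymethyl member carries a hydroxymethyl group, bonded through its methylene carbon. Everything else in the drawing is shared. Each reactant is a bicyclic lactone: a six-membered carbon ring spanned by a two-atom bridge. The bridge runs from C5 through the carbonyl carbon C8 and the ring oxygen O4 to C6. C5 also bears a methyl group. The carbon ring has two drawn double bonds, C1-C7 and C10-C11.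

Two bonds break in each reaction, C5-C8 and C6-O4, and no bond forms. O4-C8 rises to a double bond, and C8 leaves with O4 and its carbonyl oxygen as carbon dioxide. The six ring carbons stay behind as a benzene ring: the methoxy member gives `COc1ccccc1C`, the hydroxymethyl member `Cc1ccccc1CO`.

Position of the swapped group: C1 holds neither broken bond. C1 is bonded directly to C5, so the group sits next to one end of C5-C8. C7 stands between C1 and C6, the carbon end of C6-O4.

No structure is optimised anew for either level: the geometries are those of B3LYP-D3(BJ)/def2-SVP; the numbers compared are electronic energies in the gas phase; no lower barrier is named where the two lie within 1.0 kcal/mol; for either member a barrier is the height above the reactant at its lowest located minimum.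

At B3LYP-D3(BJ)/def2-SVP the calculation gives 12.4 kcal/mol for the methoxy member and 14.0 kcal/mol for the hydroxymethyl member; between the two lies a gap of 1.6 kcal/mol, the methoxy member being the lower.

The methoxy member comes to a barrier of 10.7 kcal/mol at B3LYP-D3(BJ)/def2-TZVP, the hydroxymethyl member to one of 12.4 kcal/mol; the gap is 1.7 kcal/mol, and the lower barrier is the methoxy member's.

The methoxy member's barrier moves by -1.7 kcal/mol from B3LYP-D3(BJ)/def2-SVP to B3LYP-D3(BJ)/def2-TZVP, the hydroxymethyl member's by -1.6 kcal/mol; with its sign, as the hydroxymethyl member's barrier less the methoxy member's, the gap reads +1.6 kcal/mol and then +1.7 kcal/mol: a move of 0.1 kcal/mol.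

Over 329 counted pairs, made of 247 reactions of this class, barriers move by 1.6 kcal/mol in the median, gaps by 0.2 kcal/mol, each taken without its sign; in eight of ten pairs the gap moves by 0.3 kcal/mol at most; of the 129 pairs with a called gap at B3LYP-D3(BJ)/def2-SVP the order is the same at B3LYP-D3(BJ)/def2-TZVP for 111, the other way round for none and too close to call for 18; this pair is among those counted.

Where a further pair of the class comes in, the gap at B3LYP-D3(BJ)/def2-TZVP is usually found within 0.3 kcal/mol of the gap at B3LYP-D3(BJ)/def2-SVP; a barrier by itself moves by 1.6 kcal/mol in the median, at least twice as far as a gap (0.2 kcal/mol); how true either level is lies outside these numbers.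

Worked on this pair: a move of 0.1 kcal/mol, within the allowance of 0.3 kcal/mol; and the order stands: the lower barrier is the methoxy member's at B3LYP-D3(BJ)/def2-SVP and at B3LYP-D3(BJ)/def2-TZVP.

How often such an estimate holds was counted on some computed cases of the class; for further cases it may hold less often.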